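How high is the barrier when this rhodium complex parts with a thiophene hydrogen? Start from the drawing.

`[Rh+2:7]<-1<-2<-3<-4([O:4]C(=[O:1])C(C)(C)C)(<-[cH]5[cH]4[cH-]3[cH]2[cH]51)<-[n:2]1c(nccc1-c1csc[cH:3]1)[NH:6]c1cccc(C)c1>>[Rh+2:7]<-1<-2<-3<-45(<-[O:4]=C(C(C)(C)C)[OH:1])(<-[cH]6[cH]4[cH-]3[cH]2[cH]16)<-[n:2]1c(nccc1-c1csc[c:3]51)[NH:6]c1cccc(c1)C`

The step is a carbon-hydrogen cleavage at rhodium in which a bound carboxylate takes the hydrogen. As drawn, Rh7-C3 and H3-O1 form, and C3-H3 breaks. The source of both energies and geometries is OrbMol v2, a neural network potential. A pyrimidine sits on Rh7 through N2; one neighbouring ring carbon carries a thiophene whose carbon C3 holds H3, and the other carries an anilino group whose nitrogen holds H6. At the start Rh7 holds cyclopentadienyl and pivalate. It is not drawn, but at the start C3 is in contact with Rh7. The start is the form with one carboxylate arm free, and the cost of getting there from the chelate is left out. The whole is a singly charged cation, taken without a counterion.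

A forecaster, who saw a note on the starting form, the drawing and the kind of step and no number, reasoned that the cationic metal, bearing a bare cyclopentadienyl ring that donates less than a permethylated one, was fairly electrophilic. It judged that N2 held C3 against Rh7 in a favourable chelate ring, with much of the cost of reaching the metal and of opening a site already paid, and that the free, strongly basic O1 would take the proton in a compact concerted shift. Against this it weighed H6, which probably hydrogen-bonded to the pivalate at the start, stabilising the reactant and weakening O1 as a base, and it settled on a moderate barrier. For the end it saw a strong metal-aryl bond replacing the metal-carboxylate bond, with the neutral acid held through its carbonyl and still able to accept from H6, and it called the step about thermoneutral, slightly downhill. It placed the saddle point late in metal-carbon bonding, with the bond from Rh7 to C3 almost formed and C3-H3 well stretched, the proton roughly shared with O1.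

The geometry comes first. C3-H3 is 1.08 Å at the start and 1.28 Å at the saddle, and on C3-H3 at the transition state the forecaster named 1.34 Å, which is 0.06 Å too long. H3-O1 runs from 1.38 Å at the saddle point to 0.98 Å at the end, and the angle C3-H3-O1 measures 169° at the saddle. At the transition state Rh7-C3 is 2.18 Å; it is 2.44 Å at the start and 2.02 Å at the end, and the guess of 2.19 Å for Rh7-C3 in the transition structure turned out 0.01 Å too long. Rh7-O4 runs from 2.03 Å through 2.07 Å at the saddle to 2.14 Å, and at the saddle point the angle O4-Rh7-C3 comes to 100°. At the transition state the distance H6···O4 reads 2.1 Å; it is 2.0 Å at the start and 2.5 Å at the end.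

OrbMol v2 imitates ωB97M-V/def2-TZVPD, and a small network taught at this level on like steps corrected the electronic energies. At the saddle point the angle N2-Rh7-C3 is 78°, at the end 79°, and Rh7-N2 is 2.11 Å at the start, 2.10 Å at the saddle and 2.10 Å at the end. Barriers count from the starting form, in gas-phase electronic energy. The calculation yields a 7.1 kcal/mol barrier and 19.1 kcal/mol for the reverse step. The path began from one starting conformer. For the barrier the guess stood at 11.0 kcal/mol, 3.9 kcal/mol too high. The step ends 12.0 kcal/mol below its start, and the guess of -1.5 kcal/mol for the end minus the start turned out 10.5 kcal/mol too high. Zero-point energy is not part of the electronic energies, while a hydrogen moves in this step. Only this one step of the cycle was computed.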